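The question is which bonds the step `C[C:3]#[N+:9][O-:4].CC(=O)C1=CC(=O)[CH:7]=[CH:2]C1=O>>CC(=O)C1=CC(=O)[C@@H:7]2[O:4][N:9]=[C:3](C)[C@@H:2]2C1=O` makes at its labelled atoms, and where this step stands in its class.

On the left side, C3 carries a methyl group, while C2 and C7 each carry one hydrogen. C2 and C7 are each bonded to a ring carbonyl carbon, and the carbonyl carbon at C2 has the ring carbon bearing the acetyl group as its other ring neighbour.

As drawn, from left to right, this step is a 1,3-dipolar cycloaddition of a nitrile oxide to an alkene.

The nitrile oxide `C[C:3]#[N+:9][O-:4]` is acetonitrile oxide: C3 is joined to N9 by a triple bond, N9 is joined to O4, and the formal charges are positive on N9 and negative on O4. The alkene `CC(=O)C1=CC(=O)[CH:7]=[CH:2]C1=O` is a benzoquinone with one acetyl group on its six-membered ring. Its C2-C7 double bond lies between the two ring carbonyl carbons. The product `CC(=O)C1=CC(=O)[C@@H]2ON=C(C)[C@@H]2C1=O` has a new five-membered ring, holding one oxygen and one nitrogen side by side, fused to the six-membered ring of the quinone.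

The new bonds are C3-C2 and O4-C7, and the new ring runs through C2, C3, N9, O4 and C7. It shares C2-C7 with the quinone ring. C2-C7 drops to a single bond. C3-N9, triple on the left side, is a double bond on the right side. N9 and O4 carry no formal charge in the product. No pair of atoms loses its connection outright. In the product, C2 is bonded to C3, C7, a carbonyl carbon and hydrogen, and C7 to O4, C2, a carbonyl carbon and hydrogen. Both are stereocentres, each with its configuration as drawn.

A reaction energy is the difference between the separate, relaxed molecules of the two sides; the geometries come from B3LYP-D3(BJ)/def2-SVP and stay the same at both levels; the comparison is of electronic energies in the gas phase. This step's reaction energy reads -34.2 kcal/mol at B3LYP-D3(BJ)/def2-SVP and -41.8 kcal/mol at ωB97M-V/def2-TZVP; that is a shift of -7.6 kcal/mol. Over 1,539 counted steps of this class, the same change of level shifts the reaction energy by -7.2 kcal/mol in the median, by -9.6 kcal/mol to -5.8 kcal/mol in eight of ten; this step is among those counted and lies inside that span. For a further step in this class, its reaction energy at B3LYP-D3(BJ)/def2-SVP less 7.2 kcal/mol stands for the one at ωB97M-V/def2-TZVP, give or take 2.4 kcal/mol, that span's farthest reach from its median; the margin tells how well the one level can stand in for the other in this class, not how accurate either is. Applied to this step, the rule turns -34.2 kcal/mol into -41.4 kcal/mol (less 7.2 kcal/mol); at ωB97M-V/def2-TZVP the calculation gives -41.8 kcal/mol, 0.4 kcal/mol away, inside the margin.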